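On the left of `C[C:3](=[CH2:4])[C:2](c1ccccc1)=[N+:5]=[N-:7]>>C[C:3]1=[C:2](c2ccccc2)[N:5]=[N:7][CH2:4]1`, C2 carries a phenyl group and the diazo nitrogens N5 and N7, and C3 next to it carries a methyl group and the methylene end C4. The step drawn here, read from left to right, is a 1,5-electrocyclisation of a vinyldiazo compound to a 3H-pyrazole. The product ring has five atoms. C4-N7 forms, C3-C2 rises to a double bond, and C4-C3 and C2-N5 drop to single bonds.

The forecaster reasoned that the conjugated chain would have to twist to bring N7 within reach of C4. It thought that N7 and C4 would make no strongly polar pairing. It expected the climb to be set mainly by that twisting and by partial loss of conjugation.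

For the energy of the whole step, the forecaster reasoned that the diazo unit would hold a lot of energy. It expected a weak cumulated pi bond and the alkene pi bond to be traded for C4-N7, a ring nitrogen-nitrogen double bond and a phenyl-conjugated carbon-carbon double bond. It expected a clearly downhill step, and it thought that the saturated C4 would limit the gain.

Energies are given in electronic energy at ωB97M-V/def2-TZVP//B3LYP-D3(BJ)/def2-SVP in the gas phase, unless something else is named, and a barrier is counted from the reactant at its lowest located minimum. For the bare saddle point, the calculation has a barrier in electronic energy above the reactant at its lowest located minimum at ωB97M-V/def2-TZVP//B3LYP-D3(BJ)/def2-SVP in the gas phase that comes to 24.8 kcal/mol. The blind forecast of 18.0 kcal/mol for the barrier in electronic energy above the reactant at its lowest located minimum at ωB97M-V/def2-TZVP//B3LYP-D3(BJ)/def2-SVP in the gas phase lies 6.8 kcal/mol under the calculated value.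

Now the vibrations come in, and zero-point motion gives a barrier in electronic energy with zero-point energy above the reactant at its lowest located minimum at ωB97M-V/def2-TZVP//B3LYP-D3(BJ)/def2-SVP in the gas phase that comes to 24.0 kcal/mol. Thermal heat terms bring a barrier in enthalpy above the reactant at its lowest located minimum at ωB97M-V/def2-TZVP//B3LYP-D3(BJ)/def2-SVP in the gas phase that comes to 23.4 kcal/mol. Moving on to free energy, we get a barrier in free energy (harmonic, 1 atm) above the reactant at its lowest located minimum at ωB97M-V/def2-TZVP//B3LYP-D3(BJ)/def2-SVP in the gas phase that comes to 24.9 kcal/mol. The treatment of low modes after Grimme gives each vibration an entropy between that of a harmonic oscillator and that of a free rotor, closer to the rotor the softer the vibration, while zero-point energy and enthalpy stay harmonic. With that treatment the saddle point stands at a barrier in free energy (low modes after Grimme, 1 atm) above the reactant at its lowest located minimum at ωB97M-V/def2-TZVP//B3LYP-D3(BJ)/def2-SVP in the gas phase that comes to 24.6 kcal/mol. The standard state comes at the end of this walk, and the harmonic route has a barrier in free energy (harmonic, 1 M) above the reactant at its lowest located minimum at ωB97M-V/def2-TZVP//B3LYP-D3(BJ)/def2-SVP in the gas phase that comes to 24.9 kcal/mol. The low-mode route has a barrier in free energy (low modes after Grimme, 1 M) above the reactant at its lowest located minimum at ωB97M-V/def2-TZVP//B3LYP-D3(BJ)/def2-SVP in the gas phase that comes to 24.6 kcal/mol.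

Next is the starting point of the count. The count can also start elsewhere, and the calculation then has a barrier in electronic energy above the minimum at the reactant end of the path at ωB97M-V/def2-TZVP//B3LYP-D3(BJ)/def2-SVP in the gas phase that comes to 23.7 kcal/mol.

That leaves where the step leads. The step delivers a -17.6 kcal/mol reaction energy in electronic energy between the minima at the two ends of the path at ωB97M-V/def2-TZVP//B3LYP-D3(BJ)/def2-SVP in the gas phase. The calculation also holds a -11.9 kcal/mol reaction energy in electronic energy between the minima at the two ends of the path at B3LYP-D3(BJ)/def2-SVP in the gas phase. The step shows a -16.4 kcal/mol reaction energy in electronic energy between the separate, relaxed molecules of the two sides at ωB97M-V/def2-TZVP//B3LYP-D3(BJ)/def2-SVP in the gas phase. The blind forecast of -28.0 kcal/mol for the reaction energy in electronic energy between the separate, relaxed molecules of the two sides at ωB97M-V/def2-TZVP//B3LYP-D3(BJ)/def2-SVP in the gas phase lies 11.6 kcal/mol under the calculated value.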